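`C[C:4]1=[C:1](OC(F)(F)F)[CH2:8][N:9]=[N:6][CH2:5]1>>C[C:4]([C:1](OC(F)(F)F)=[CH2:8])=[CH2:5].[N:9]#[N:6]`

`C[C:4]1=[C:1](F)[CH2:8][N:9]=[N:6][CH2:5]1>>C[C:4]([C:1](F)=[CH2:8])=[CH2:5].[N:9]#[N:6]`

The two reactions shown share their class: either one, taken from left to right as drawn, is a retro-Diels-Alder loss of dinitrogen from a 3,6-dihydropyridazine to a diene.

The trifluoromethoxy member and the fluoro member share their frame. The left-hand side of each is one six-membered ring holding two adjacent nitrogen atoms and a methyl group on a ring carbon; the right-hand side of each is two molecules, a diene and dinitrogen. On the left-hand side the ring runs C4, C1, C8, N9, N6, C5 and back to C4, with double bonds between C4 and C1 and between N9 and N6. Two bonds break, C8-N9 and C5-N6, and no ring remains on the right-hand side. There C8-C1 rises to a double bond, C4-C5 rises to a double bond, N6-N9 rises to a triple bond, and C1-C4 drops to a single bond. The one group that is changed stands on C1: a trifluoromethoxy group, joined through its oxygen, in the trifluoromethoxy member, and a fluorine atom in the fluoro member. On the left-hand side C1 is the ring carbon between C4 and C8; on the right-hand side it is an inner carbon of the diene, bonded to C8 and C4. The group thus sits on an atom whose bonds change, next to C8, which loses its bond to N9.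

A difference of 1.0 kcal/mol or less is too close to call; above that, the lower reaction energy is the more negative or less positive one; the reaction energies compared are electronic ones, for the gas phase; either member's reaction energy is a difference between the separate, relaxed molecules of the two sides: right-hand side less left-hand side; reactants and products keep the structures optimised at B3LYP-D3(BJ)/def2-SVP, at whichever level their energy is computed.

The trifluoromethoxy member has a reaction energy of -30.9 kcal/mol at B3LYP-D3(BJ)/def2-SVP, the fluoro member one of -33.4 kcal/mol; the difference comes to 2.5 kcal/mol, and the lower value belongs to the fluoro member.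

At B3LYP-D3(BJ)/def2-TZVP the trifluoromethoxy member shows a reaction energy of -37.0 kcal/mol, the fluoro member one of -39.3 kcal/mol, so that the fluoro member lies 2.3 kcal/mol lower.

Run the fluoro member's reaction forwards and the trifluoromethoxy member's backwards, on paper: the energy of that exchange is the fluoro member's reaction energy less the trifluoromethoxy member's.

The step from B3LYP-D3(BJ)/def2-SVP to B3LYP-D3(BJ)/def2-TZVP changes the reaction energy of the trifluoromethoxy member by -6.1 kcal/mol and that of the fluoro member by -5.9 kcal/mol: the difference goes from -2.5 kcal/mol to -2.3 kcal/mol, a change of 0.2 kcal/mol.

For this class the count runs over 315 pairs, which draw on 253 reactions: the median sizes are 6.1 kcal/mol for the shift of a reaction energy and 0.3 kcal/mol for the change of a difference; in eight pairs out of ten the change stays at 0.7 kcal/mol or less; of 240 pairs with a lower member at B3LYP-D3(BJ)/def2-SVP, that member is still the lower at B3LYP-D3(BJ)/def2-TZVP in 224, the other one in none, and the call is too close in 16; this pair was itself counted for the class.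

If a pair is a new one of this class, the difference at B3LYP-D3(BJ)/def2-SVP serves as the estimate at B3LYP-D3(BJ)/def2-TZVP, to within 0.7 kcal/mol eight times out of ten; the lower member stays the lower in 224 of 240 pairs that can be ranked; a difference changes by 0.3 kcal/mol in the median, a reaction energy on its own shifts by 6.1 kcal/mol: at least twice as much; what is measured is the change of level, not the error of either level.

This pair: a change of 0.2 kcal/mol in the difference, within the 0.7 kcal/mol that covers eight pairs in ten; and the fluoro member keeps the lower reaction energy from B3LYP-D3(BJ)/def2-SVP to B3LYP-D3(BJ)/def2-TZVP.

How often such an estimate holds was counted on some computed cases of the class; for further cases it may hold less often.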